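The first molecule, `S=C1CC(Br)(Br)C1`, is a four-membered carbon ring with two bromine atoms on one ring carbon. In the labelled drawing `BrC1(Br)C[C:8](=[S:3])C1`, S3 is double-bonded to C8, and on each side of C8 a methylene group leads to the dibromo carbon. The second molecule, `Clc1ccc([C:9](=[O:2])[O:10][OH:5])cc1`, has a chlorophenyl ring on C9; C9 also bears the doubly bonded O2 and the singly bonded O10, O10 is joined to O5, and O5 carries H5. On the right of the reaction stand `BrC1(Br)C[C:8](=[S:3]=[O:5])C1`, with O5 on S3, and `Clc1ccc([C:9]([OH:2])=[O:10])cc1`, with the former H5 on O2 and a double bond between C9 and O10.

As drawn, from left to right, this step is an oxidation of a thiocarbonyl compound at sulfur to a sulfine (a thiocarbonyl oxide) by a peracid.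

Two bonds form, S3-O5 and H5-O2, and two break, O5-H5 and O5-O10. The O10-C9 bond rises to a double bond, and C9-O2 drops to a single bond. All of this belongs to one step with one saddle point. How high is its barrier? In which kind of energy is that height given, and from which zero is it counted?

Unless something else is named, barriers are counted from the separated molecules and given in electronic energy, in the gas phase, at ωB97M-V/def2-TZVP//B3LYP-D3(BJ)/def2-SVP. The calculation finds a 17.1 kcal/mol barrier at ωB97M-V/def2-TZVP//B3LYP-D3(BJ)/def2-SVP in the gas phase, in electronic energy, above the separated molecules.

Zero-point energy is the vibrational energy that a molecule retains even in its lowest quantum state. With this term included, the step has a 16.2 kcal/mol barrier at ωB97M-V/def2-TZVP//B3LYP-D3(BJ)/def2-SVP in the gas phase, in electronic energy with zero-point energy, above the separated molecules. The barrier, counted from the separated molecules, moves by 0.9 kcal/mol when electronic energy with zero-point energy takes the place of electronic energy at B3LYP-D3(BJ)/def2-SVP in the gas phase: the two values count as about the same. Enthalpy is the next kind of energy, and with it the step shows a 16.5 kcal/mol barrier at ωB97M-V/def2-TZVP//B3LYP-D3(BJ)/def2-SVP in the gas phase, in enthalpy, above the separated molecules. The barrier, counted from the separated molecules, moves by 0.6 kcal/mol when enthalpy takes the place of electronic energy at B3LYP-D3(BJ)/def2-SVP in the gas phase: the two values count as about the same. What does free energy make of the same saddle point? The step then has a 26.8 kcal/mol barrier at ωB97M-V/def2-TZVP//B3LYP-D3(BJ)/def2-SVP in the gas phase, in free energy (harmonic, 1 atm), above the separated molecules. The treatment of the low modes comes next, and the step shows a 29.6 kcal/mol barrier at ωB97M-V/def2-TZVP//B3LYP-D3(BJ)/def2-SVP in the gas phase, in free energy (low modes after Grimme, 1 atm), above the separated molecules. The standard state is the last term to vary. The harmonic treatment then gives a 24.9 kcal/mol barrier at ωB97M-V/def2-TZVP//B3LYP-D3(BJ)/def2-SVP in the gas phase, in free energy (harmonic, 1 M), above the separated molecules, and the treatment after Grimme gives a 27.7 kcal/mol barrier at ωB97M-V/def2-TZVP//B3LYP-D3(BJ)/def2-SVP in the gas phase, in free energy (low modes after Grimme, 1 M), above the separated molecules.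

Up to here every count has begun at the separated molecules. Two partners offer a second zero, the complex that they form. Counted from that complex, the step has a 21.7 kcal/mol barrier at ωB97M-V/def2-TZVP//B3LYP-D3(BJ)/def2-SVP in the gas phase, in electronic energy, above the complex of the two partners. In free energy, the same zero gives a 22.8 kcal/mol barrier at ωB97M-V/def2-TZVP//B3LYP-D3(BJ)/def2-SVP in the gas phase, in free energy (harmonic, 1 atm), above the complex of the two partners. How far apart do the two zeros lie? Counted from the complex of the two partners the barrier in electronic energy at B3LYP-D3(BJ)/def2-SVP in the gas phase is 7.3 kcal/mol higher than counted from the separated molecules. One caution: in a basis of this size each partner borrows the other's basis functions once the two are close, which lowers the complex and the transition state by a few kcal/mol against the separated molecules (basis-set superposition).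

Where does the step lead? The path has a reaction energy of -46.4 kcal/mol at B3LYP-D3(BJ)/def2-SVP in the gas phase, in electronic energy, between the minima at the two ends of the path. It also has a reaction energy of -55.4 kcal/mol at ωB97M-V/def2-TZVP//B3LYP-D3(BJ)/def2-SVP in the gas phase, in electronic energy, between the minima at the two ends of the path.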